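When `CC(C)[C:7]#[N+:3][O-:4]` meets `c1ccc([C:9]#[CH:2])nc1`, which carbon of the triple bond ends up bonded to oxygen?

Start by reading the two structures, as you would at the board. In the first molecule an isopropyl group stands on C7, C7 is joined to N3, and N3 is joined to O4. N3 carries a formal positive charge and O4 a formal negative one. In the second molecule C9 and C2 share a triple bond. C9 carries a pyridine ring, attached through the ring carbon next to the ring nitrogen, and C2 carries a hydrogen. What can these two molecules do with each other? C7 and O4 are the two ends of a chain of three atoms, C9 and C2 are the two ends of a pair, and joining end to end closes a ring of five atoms. How many ways are there to do that? Two, and each has its own name.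

On the substituted carbon at oxygen path, the carbon that bears the pyridine ring goes to oxygen: `CC(C)[C:7]#[N+:3][O-:4].c1ccc([C:9]#[CH:2])nc1>>CC(C)[c:7]1[n:3][o:4][c:9](-c2ccccn2)[cH:2]1`. Here C7-C2 forms and O4-C9 forms. The product is `CC(C)c1cc(-c2ccccn2)on1`, with the pyridine ring on the ring carbon next to oxygen. On the substituted carbon at carbon path the pairing is swapped: `CC(C)[C:7]#[N+:3][O-:4].c1ccc([C:9]#[CH:2])nc1>>CC(C)[c:7]1[n:3][o:4][cH:2][c:9]1-c1ccccn1`. Now C7-C9 forms and O4-C2 forms, and the product is `CC(C)[c:7]1[n:3][o:4][cH:2][c:9]1-c1ccccn1`, with the pyridine ring on the ring carbon next to C7. Notice that the drawings of both paths show two bonds forming and none breaking.

Two things are open, then. How far has each new bond come at the transition state? And how high is the barrier on each path?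

To follow the bonds you need a measure. By bond order is meant the Wiberg bond order in the IAO basis, at B3LYP-D3(BJ)/def2-SVP. Take the substituted carbon at oxygen path. At its transition state the reacting atoms form a ring of five atoms. How far have the new bonds come there? C7-C2 has made 22% of its change in bond order at the transition state of the substituted carbon at oxygen path, and O4-C9 has made 13% of its change in bond order. Now turn to the substituted carbon at carbon path, whose transition state also has the reacting atoms in a ring of five atoms. What do you find for its pair of bonds? C7-C9 has made 20% of its change in bond order at the transition state of the substituted carbon at carbon path, and O4-C2 has made 20% of its change in bond order.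

How high are the barriers? Both paths start from one and the same pair of molecules. The level is ωB97M-V/def2-TZVP//B3LYP-D3(BJ)/def2-SVP in the gas phase, the energies are given in electronic energy and a barrier is counted from the separated molecules, unless something else is named. Setting the two paths side by side, from the substituted carbon at oxygen path to the substituted carbon at carbon path the barrier in electronic energy above the separated molecules at ωB97M-V/def2-TZVP//B3LYP-D3(BJ)/def2-SVP in the gas phase goes down by 2.0 kcal/mol, from 13.8 kcal/mol to 11.8 kcal/mol. The substituted carbon at carbon path is favoured over the substituted carbon at oxygen path, of the paths computed.

What sets the two transition states apart? Take one question at a time. Do the forming bonds differ on average? The mean share of their change in bond order that the two forming bonds have made at the transition state of the substituted carbon at oxygen path, 18%, and that at the transition state of the substituted carbon at carbon path, 20%, are about the same. How evenly do the two new bonds of each path share the work? The synchronicity at the transition state of the substituted carbon at carbon path, 0.99, is larger than that at the transition state of the substituted carbon at oxygen path, 0.76, and C7-C9 and O4-C2 are about equally far along at the transition state of the substituted carbon at carbon path. Where do the transition states stand on their paths? The transition state is early in both paths.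

And the products? Each path ends in a ring of five atoms, and the two rings differ in where the pyridine ring stands. The reaction energy in electronic energy between the separate, relaxed molecules of the two sides at ωB97M-V/def2-TZVP//B3LYP-D3(BJ)/def2-SVP in the gas phase on the substituted carbon at oxygen path, -88.1 kcal/mol, is lower than that on the substituted carbon at carbon path, -85.3 kcal/mol.

A final question: how does the pair of barriers look at the level that produced the geometries? The barrier in electronic energy above the separated molecules at B3LYP-D3(BJ)/def2-SVP in the gas phase on the substituted carbon at oxygen path, 9.0 kcal/mol, is higher than that on the substituted carbon at carbon path, 7.5 kcal/mol.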